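`C[Si](C)(C)OC[C@:9]1([O:7]C)[N:3]=[N:5]1`

How does this three-membered ring lose its two nitrogen atoms, and how high is the climb?

Let us go through it slowly, and start with what the drawing alone shows you. The atom to watch is C9, the one carbon of the ring, whose other two members are N3 and N5. Besides those two nitrogens, C9 carries two groups. One is a methoxy group, bound through O7. The other is a methylene carbon, which leads on through an oxygen to a trimethylsilyl group, so the silicon stands three bonds away from C9. Between themselves N3 and N5 share a double bond. Labels mark the reacting atoms, and they sit on C9, O7, N3 and N5 alone.

Here is the step, with those labels: `C[Si](C)(C)OC[C@:9]1([O:7]C)[N:3]=[N:5]1>>C[Si](C)(C)OC[C:9][O:7]C.[N:3]#[N:5]`. The step drawn here, read from left to right, is a loss of dinitrogen from a diazirine to a carbene.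

Read the two sides against each other. Two bonds break, C9-N3 and C9-N5. N3-N5 rises to a triple bond, and N3 and N5 make up the dinitrogen on the right. On the right C9 is left with two neighbours, O7 and the methylene carbon. What stays open is how the energy and these bonds behave between the two sides. We will walk along the path from the reactant end.

Two conventions come in here. Barriers are counted from the minimum at the reactant end of the path; unless something else is named they are given in electronic energy, in the gas phase, at B3LYP-D3(BJ)/def2-SVP. By bond order is meant the Wiberg bond order in the IAO basis, by charge the IAO charge.

Now look at the two bonds that break, C9-N3 and C9-N5. 24% into the stretch of the path in which the bonds change, the electronic energy at B3LYP-D3(BJ)/def2-SVP in the gas phase stands at 24.1 kcal/mol above the minimum at the reactant end of the path; C9-N3 is 1.94 Å long (bond order 0.58), C9-N5 is 1.66 Å long (0.75).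

Where does the transition state lie? The transition state lies at 31% of the stretch of the path in which the bonds change.

How far have the bond changes come there? Judged by how far the bond changes have come at the transition state, 38% on average (under 40% early, over 60% late), the transition state is early; the per cent of the stretch says where it lies on the way, which is another measure.

How high is the barrier? The calculation finds a barrier in electronic energy above the minimum at the reactant end of the path at B3LYP-D3(BJ)/def2-SVP in the gas phase that comes to 24.9 kcal/mol. Beside it stands a barrier in electronic energy above the minimum at the reactant end of the path at ωB97M-V/def2-TZVP//B3LYP-D3(BJ)/def2-SVP in the gas phase that comes to 27.1 kcal/mol.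

The path runs in one stage.

On the product side of the transition state, C9-N3 and C9-N5 are again the bonds to look at. 76% into the stretch of the path in which the bonds change, the electronic energy at B3LYP-D3(BJ)/def2-SVP in the gas phase stands at 10.3 kcal/mol above the minimum at the reactant end of the path; C9-N3 is 2.56 Å long (bond order 0.10), C9-N5 is 2.30 Å long (0.14). The point at 76% of that stretch is not the path's end: its energy stands 8.7 kcal/mol above the minimum at the product end of the path. For the whole step the calculation gives a reaction energy of 1.6 kcal/mol in electronic energy between the minima at the two ends of the path at B3LYP-D3(BJ)/def2-SVP in the gas phase. On the same geometries the more reliable ωB97M-V/def2-TZVP gives this step a reaction energy of -2.7 kcal/mol. In electronic energy the path therefore ends below its start, not above.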